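Which groups sit on the reacting atoms of `C[Si](C)(C)C[C@@H:7]1[CH:6]=[CH:4][CH2:3][S:8]1(=O)=O>>C[Si](C)(C)C/[CH:7]=[CH:6]\[CH:4]=[CH2:3].O=[S:8]=O`? S8 carries two oxo oxygens, C7 carries one hydrogen and a trimethylsilylmethyl group, and C3 carries two hydrogens. Next to these atoms stand C6, bonded to C7, and C4, bonded to C3, each with one hydrogen.

As drawn, from left to right, this step is a cheletropic loss of sulfur dioxide from a 3-sulfolene to a diene.

What is the molecule on the left? The reactant `C[Si](C)(C)C[C@@H:7]1[CH:6]=[CH:4][CH2:3][S:8]1(=O)=O` is a five-membered ring made of C7, C6, C4, C3 and S8, with a double bond between C6 and C4. C7 is a stereocentre as drawn.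

What stands on the right? There are two separate molecules. The diene `[CH2:3]=[CH:4]/[CH:6]=[CH:7]\C[Si](C)(C)C` has an open chain of four carbons, running from the methylene end at C3 through C4 and C6 to C7. Sulfur dioxide `O=[S:8]=O` is S8 with its two oxygens.

Which bonds are gone, and which are new? C7-S8 breaks and C3-S8 breaks; both are ring bonds. No new bond joins atoms that were apart in the reactant. Within the chain, C7-C6 rises to a double bond, C4-C3 rises to a double bond, and C6-C4 drops to a single bond.

All energies are electronic energies in the gas phase; by reaction energy is meant the difference between the separate, relaxed molecules of the two sides; one set of geometries, optimised at B3LYP-D3(BJ)/def2-SVP, serves both levels. For this step the calculation gives a reaction energy of 9.9 kcal/mol at B3LYP-D3(BJ)/def2-SVP and of 11.3 kcal/mol at B3LYP-D3(BJ)/def2-TZVP: the reaction energy shifts by +1.4 kcal/mol. Within the class, over 493 counted steps, the median shift is +4.1 kcal/mol, with eight of ten between +2.3 kcal/mol and +5.6 kcal/mol; this step is among those counted and lies under that span. For a further step in this class, the estimate of the reaction energy at B3LYP-D3(BJ)/def2-TZVP is the value at B3LYP-D3(BJ)/def2-SVP plus 4.1 kcal/mol, usually to within 1.8 kcal/mol (how far that span reaches from its median); it is the shift's spread that the margin measures: how near either level comes to the true value is another matter. On this step: 9.9 kcal/mol plus 4.1 kcal/mol gives 14.0 kcal/mol, against 11.3 kcal/mol at B3LYP-D3(BJ)/def2-TZVP, 2.7 kcal/mol away, outside the margin.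

How often such an estimate holds was counted on some computed cases of the class; for further cases it may hold less often.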